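`O=[C:5]=[CH2:8].N#C[C:7]#[CH:6]>>N#C[C:7]1=[CH:6][CH2:8][C:5]1=O`

`O=[C:5]=[CH2:8].c1coc([C:7]#[CH:6])c1>>O=[C:5]1[CH2:8][CH:6]=[C:7]1c1ccco1`

Each of the two reactions drawn here, read from left to right, is a [2+2] cycloaddition of a ketene with an alkyne to a cyclobutenone.

One group differs between the two structures: the substituent on C7, a cyano group in the cyano member and a 2-furyl ring in the 2-furyl member. The ketene is the same in both, with C5 double-bonded to oxygen and to C8, and C8 as a methylene end. The other partner is a terminal alkyne: C6 carries a hydrogen, C7 carries the group, and C7-C6 is the triple bond. In both members two bonds form, C8-C6 and C5-C7, so a ring closes. C8-C5 drops to a single bond, C7-C6 ends up as the ring double bond, and nothing is drawn as breaking. The changed group sits directly on a reacting atom: C7 gains the new bond to C5. The cyano group is attached through its carbon; the 2-furyl group is a five-membered ring with one oxygen, attached through the ring carbon next to that oxygen. The products are four-membered rings running C5, C7, C6, C8, each a cyclobutenone with the group on C7, next to the carbonyl carbon C5.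

At 1.0 kcal/mol or less a gap counts as too close to call; all barriers here are electronic energies in the gas phase; the energies at both levels rest on the geometries optimised at B3LYP-D3(BJ)/def2-SVP; the two barriers have the same kind of zero: the separated molecules.

At B3LYP-D3(BJ)/def2-SVP, the cyano member has a barrier of 30.6 kcal/mol and the 2-furyl member one of 25.2 kcal/mol; the 2-furyl member's is the lower by 5.4 kcal/mol.

The cyano member's barrier stands at 32.8 kcal/mol and the 2-furyl member's at 27.8 kcal/mol at B3LYP-D3(BJ)/def2-TZVP, a gap of 5.0 kcal/mol with the 2-furyl member as the lower.

The change from B3LYP-D3(BJ)/def2-SVP to B3LYP-D3(BJ)/def2-TZVP moves the cyano member's barrier by +2.2 kcal/mol and the 2-furyl member's by +2.6 kcal/mol: the gap (the 2-furyl member's barrier less the cyano member's) goes from -5.4 kcal/mol to -5.0 kcal/mol and so moves by 0.4 kcal/mol.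

Over 60 counted pairs, made of 53 reactions of this class, a gap moves by 0.8 kcal/mol in the median where a barrier moves by 2.9 kcal/mol (sizes alone), and by 1.3 kcal/mol or less in eight pairs of ten; counted over the 50 pairs whose gap is called at B3LYP-D3(BJ)/def2-SVP: the same order at B3LYP-D3(BJ)/def2-TZVP in 46, the other order in none, too close to call in 4; the count takes in this pair too.

If a further pair of this class is in question, carry the gap over from B3LYP-D3(BJ)/def2-SVP to B3LYP-D3(BJ)/def2-TZVP unchanged and allow 1.3 kcal/mol, which covers eight cases of ten; against a gap's 0.8 kcal/mol, a barrier's own median move is 2.9 kcal/mol: twice as much or more; none of these numbers says how accurate either level is.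

The gap of this pair moves by 0.4 kcal/mol, which lies within the 1.3 kcal/mol that covers eight cases of ten; and the order stands: the lower barrier is the 2-furyl member's at B3LYP-D3(BJ)/def2-SVP and at B3LYP-D3(BJ)/def2-TZVP.

How often such an estimate holds was counted on some computed cases of the class; for further cases it may hold less often.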